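In `C/[N:6]=[CH:5]/[O:8][c:1]1ccc(C2CC2)cn1>>C[N:6]([CH:5]=[O:8])[c:1]1ccc(C2CC2)cn1`, the ring carbon C1 stands next to the ring nitrogen and bears O8. O8 is joined to C5, and C5 is double-bonded to N6, the nitrogen that carries the methyl group. The pyridine ring moves from oxygen to nitrogen: C1-N6 forms and C1-O8 breaks, while O8-C5 rises to a double bond and C5-N6 drops to a single bond.

The two members differ in one group. The cyclopropyl member, `C/[N:6]=[CH:5]/[O:8][c:1]1ccc(C2CC2)cn1`, carries its cyclopropyl group on the ring carbon para to C1, and the hydrogen member, `C/N=C/Oc1ccccn1`, has hydrogen at that carbon. This carbon neither gains nor loses a bond, and it stands next to no atom that does.

The forecaster pictured negative charge gathering in the pyridine ring at the transition state, on the ring nitrogen and at the positions ortho and para to C1. The forecaster judged the cyclopropyl group to be a mild electron donor. A donor in that position should push electron density toward the gathering charge and should raise the barrier. The forecaster judged that so weak a donor would have a small effect. The forecaster concluded that the hydrogen member would have the lower barrier and put a figure on the gap between the two.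

Here the level is ωB97M-V/def2-TZVP//B3LYP-D3(BJ)/def2-SVP in the gas phase, energies are told in electronic energy and a barrier is measured from the reactant at its lowest located minimum, save where something else is named. The blind forecast that the hydrogen member would have the lower barrier holds: the barrier in electronic energy above the reactant at its lowest located minimum at ωB97M-V/def2-TZVP//B3LYP-D3(BJ)/def2-SVP in the gas phase for the cyclopropyl member, 41.5 kcal/mol, is higher than that for the hydrogen member, 39.7 kcal/mol. On the size of the gap, the blind forecast of 1.2 kcal/mol for the gap by which the hydrogen member would lie below the other, both barriers taken in electronic energy above the reactant at its lowest located minimum at ωB97M-V/def2-TZVP//B3LYP-D3(BJ)/def2-SVP in the gas phase, came out 0.6 kcal/mol too small, which counts as a hit. In the calculation, the barrier in electronic energy above the reactant at its lowest located minimum at ωB97M-V/def2-TZVP//B3LYP-D3(BJ)/def2-SVP in the gas phase of the cyclopropyl member lies 1.8 kcal/mol above that of the hydrogen member.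

For what comes next at the transition states, the bond orders are of Wiberg's kind, in the IAO basis and the charges are IAO charges, at B3LYP-D3(BJ)/def2-SVP. How far has each of the two bonds at C1 come? At the transition state of the hydrogen member, C1-O8 and C1-N6 are about equally far along, and at the transition state of the cyclopropyl member, C1-O8 and C1-N6 are about equally far along. Along the path as a whole, the transition state is central in both members. Distances and charges at the reacting atoms complete the comparison of the saddle points: the two members are about the same in the C1-N6 distance, the C1-O8 distance, the charge on C1, the charge on O8 and the charge on N6, all at the transition state.

The step ends in the product, `CN(C=O)c1ccc(C2CC2)cn1` for the cyclopropyl member, and for the pair the reaction energy in electronic energy between the reactant and the product, each at its lowest located minimum at ωB97M-V/def2-TZVP//B3LYP-D3(BJ)/def2-SVP in the gas phase for the hydrogen member, -22.1 kcal/mol, and that for the cyclopropyl member, -22.1 kcal/mol, are about the same. The geometry optimisations carry barriers of their own: the barrier in electronic energy above the reactant at its lowest located minimum at B3LYP-D3(BJ)/def2-SVP in the gas phase for the cyclopropyl member, 41.5 kcal/mol, is higher than that for the hydrogen member, 40.0 kcal/mol.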